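The bond to be made in `N/[N:5]=[C:7](/N)[N:3](N)[CH:1]=O>>N[N:5]([CH:1]=O)/[C:7](N)=[N:3]/N` is C1-N5, and the bond to be broken is N3-C1. This step is classed by the bonds that change in it: a carbon-nitrogen bond forms, a carbon-nitrogen bond breaks, a carbon-nitrogen single bond becomes a double bond and a carbon-nitrogen double bond becomes a single bond; the other members are steps that start from one molecule, taken from two public data sets and computed anew, that share this pattern. Membership goes by the changing bonds and by which of them share an atom, not by what else the molecule bears; the largest member has 9 non-hydrogen atoms. The reactant is an open chain built around C7, which carries three nitrogen atoms: N5 through a double bond, N3 through a single bond, and the nitrogen of an amino group. N5 bears an amino group of its own. N3 bears two substituents beyond C7: an amino group and a formyl group, whose carbon C1 carries a double-bonded oxygen and a hydrogen. The formyl group passes from N3 to N5, the nitrogen two bonds away through C7. Between these two nitrogen atoms, N3-C7 rises to a double bond and C7-N5 drops to a single bond. At the saddle point C1, N3, C7 and N5 form a ring of four atoms. What is new in the product is a nitrogen, N5, bearing both a formyl group and an amino group, and a nitrogen, N3, bearing an amino group as its one substituent beyond C7. Electronic energies in the gas phase, barriers from the minimum at the reactant end of the path; both levels on geometries from B3LYP-D3(BJ)/def2-SVP. From B3LYP-D3(BJ)/def2-SVP to ωB97M-V/def2-TZVP this step's barrier goes from 34.6 kcal/mol to 35.2 kcal/mol: by +0.6 kcal/mol. Of its class 83 steps are computed alike: for them that move has a median of -0.6 kcal/mol, and eight of ten lie between -2.2 kcal/mol and +4.5 kcal/mol: this step lies inside that span. The class moves by -0.6 kcal/mol in the median, by less than its allowance; on a single step the median may help or not; for a next step computed alike expect the barrier at ωB97M-V/def2-TZVP within 5.1 kcal/mol of its barrier at B3LYP-D3(BJ)/def2-SVP plus the class's median: in the class itself that held for eight of ten or more of the steps. This step's own barriers, 34.6 kcal/mol at B3LYP-D3(BJ)/def2-SVP and 35.2 kcal/mol at ωB97M-V/def2-TZVP, differ by 0.6 kcal/mol; once the median is added the distance is 1.2 kcal/mol (the sum: 34.0 kcal/mol): within the allowance; here the barrier at B3LYP-D3(BJ)/def2-SVP taken as it is lies nearer than the sum. The 83 steps counted include this step.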